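`C/[N+:4]([O-:6])=[CH:8]/c1ccc(F)cc1.C[C:1]#[C:9]CO`

Five atoms make up the ring in which the bonds change at the saddle point: O6, N4, C8, C9 and C1. The step as drawn is `C/[N+:4]([O-:6])=[CH:8]/c1ccc(F)cc1.C[C:1]#[C:9]CO>>C[N:4]1[O:6][C:1](C)=[C:9](CO)[C@H:8]1c1ccc(F)cc1`. The step drawn here, read from left to right, is a 1,3-dipolar cycloaddition of a nitrone to an alkyne.

Start with the left side. N4 carries a methyl group and O6, and it is double-bonded to C8, which holds a hydrogen and the fluorinated benzene ring. In the alkyne, C1 bears a methyl group and C9 bears the hydroxymethyl group. On the right, O6 is bonded to C1 and C8 is bonded to C9, so a five-membered ring has closed, with N4 and O6 still joined. Two bonds form: C8-C9 and O6-C1. C8-N4 drops to a single bond, and C9-C1 is triple on the left and double on the right as drawn.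

The saddle point and the minima on both sides were optimised at B3LYP-D3(BJ)/def2-SVP; each other level in this text is a single point on those structures. A barrier in a paper is always a barrier at some level, and a chemist planning a reaction from such a paper has two plain questions. How high is this saddle point at each level? And how far does each number sit from the one at the level of the geometry?

Energies are given in electronic energy at B3LYP-D3(BJ)/def2-SVP in the gas phase and a barrier is counted from the separated molecules, unless something else is named. On that footing the calculation has a 10.5 kcal/mol barrier above the separated molecules, in electronic energy at B3LYP-D3(BJ)/def2-SVP in the gas phase. The first single point gives a 15.6 kcal/mol barrier above the separated molecules, in electronic energy at B3LYP-D3(BJ)/def2-TZVP//B3LYP-D3(BJ)/def2-SVP in the gas phase. Next comes a 14.6 kcal/mol barrier above the separated molecules, in electronic energy at M06-2X/6-311+G(d,p)//B3LYP-D3(BJ)/def2-SVP in the gas phase. The third single point puts the step at a 12.1 kcal/mol barrier above the separated molecules, in electronic energy at M06-2X/6-31G(d)//B3LYP-D3(BJ)/def2-SVP in the gas phase.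

Now the product end of the step. The level of the geometry yields a reaction energy of -46.4 kcal/mol between the separate, relaxed molecules of the two sides, in electronic energy at B3LYP-D3(BJ)/def2-SVP in the gas phase. From the first single point comes a reaction energy of -38.6 kcal/mol between the separate, relaxed molecules of the two sides, in electronic energy at B3LYP-D3(BJ)/def2-TZVP//B3LYP-D3(BJ)/def2-SVP in the gas phase. The second brings a reaction energy of -46.9 kcal/mol between the separate, relaxed molecules of the two sides, in electronic energy at M06-2X/6-311+G(d,p)//B3LYP-D3(BJ)/def2-SVP in the gas phase. The third brings a reaction energy of -52.4 kcal/mol between the separate, relaxed molecules of the two sides, in electronic energy at M06-2X/6-31G(d)//B3LYP-D3(BJ)/def2-SVP in the gas phase.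

That leaves each barrier set against the one at the level of the geometry, in the same order of levels. With B3LYP-D3(BJ)/def2-SVP as the reference, B3LYP-D3(BJ)/def2-TZVP//B3LYP-D3(BJ)/def2-SVP gives a barrier, counted from the separated molecules, that is 5.1 kcal/mol higher, in electronic energy in the gas phase. For the second single point, with B3LYP-D3(BJ)/def2-SVP as the reference, M06-2X/6-311+G(d,p)//B3LYP-D3(BJ)/def2-SVP gives a barrier, counted from the separated molecules, that is 4.1 kcal/mol higher, in electronic energy in the gas phase. And for the third, with B3LYP-D3(BJ)/def2-SVP as the reference, M06-2X/6-31G(d)//B3LYP-D3(BJ)/def2-SVP gives a barrier, counted from the separated molecules, that is 1.6 kcal/mol higher, in electronic energy in the gas phase.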